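`C/[N:8]=[CH:3]/[O:6][C:2](=O)c1ccc(C(F)(F)F)cc1`

One bond to make, N8-C2, and one to break, O6-C2, define the step `C/[N:8]=[CH:3]/[O:6][C:2](=O)c1ccc(C(F)(F)F)cc1>>C[N:8]([CH:3]=[O:6])[C:2](=O)c1ccc(C(F)(F)F)cc1`. The step drawn here, read from left to right, is a Mumm rearrangement. The molecule on the left is an open chain with an acyl group on oxygen. Its carbonyl carbon C2 carries a benzene ring, whose para position bears a trifluoromethyl group, along with the carbonyl oxygen and O6. O6 joins C2 to C3, a carbon with one hydrogen. C3 is joined to N8 by a double bond, and the methyl group stands on N8. In this chain N8 and C2 are separated by two atoms, C3 and O6, and have no bond between them. The molecule on the right is an imide, again a single molecule made of the same atoms. N8 holds three carbons there: the methyl carbon, C3 and C2. The new bond N8-C2 puts the carbonyl carbon C2, with its ring, on nitrogen. O6 has lost its link to C2 and is a terminal carbonyl oxygen on C3. C3-O6 rises to a double bond, and C3-N8 drops to a single bond. C3 is a formyl carbon on the right, and N8 stands between two carbonyl groups, one formyl and one aroyl. Everything here is at B3LYP-D3(BJ)/def2-SVP in the gas phase, the geometries and harmonic frequencies too; the class is one in which one molecule becomes another; both reaction energies are differences between the reactant and the product, each at its lowest located minimum, product side less reactant side. A correction of +0.9 kcal/mol leads from this step's reaction energy of -19.2 kcal/mol in electronic energy to -18.3 kcal/mol with zero-point energy. Zero-point energy is what vibrations hold even at absolute zero; as many molecules leave as entered, and what changes is how stiff the vibrations are. For the 14,077 computed steps of whatever class in which one molecule becomes another, the largest with 26 non-hydrogen atoms, the corrections have their median at 0.0 kcal/mol; -0.9 kcal/mol to +1.8 kcal/mol holds four in five; without a class to go by, the estimate is the electronic reaction energy itself, give or take 1.8 kcal/mol. In this class by itself 147 steps are counted: a median correction of +0.9 kcal/mol, with four in five from +0.4 kcal/mol to +1.1 kcal/mol; this step's own correction lies inside that range. For a further step of the class: add 0.9 kcal/mol to its electronic reaction energy to obtain the one with zero-point energy; margin 0.5 kcal/mol, that range's farthest reach from its median; the two margins come from how far the corrections scatter; the error of the level itself is in neither. On this step the coarser rule adds nothing: -19.2 kcal/mol against -18.3 kcal/mol computed, 0.9 kcal/mol apart, inside the coarser rule's margin of 1.8 kcal/mol. The class's rule on this step: -19.2 kcal/mol plus 0.9 kcal/mol gives -18.3 kcal/mol, which is the computed value to the tenth; on this step the class's rule is the closer of the two.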